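Which bonds change in this step, and what sits at the reacting atoms? Let us take it slowly and read the groups on those atoms from the reaction as drawn: `FC(F)[CH2:3][OH:7].COC[C:2](C)=[O:8]>>FC(F)[CH:3]=[O:7].COC[C@H:2](C)[OH:8]`. As drawn, from left to right, this step is an uncatalysed transfer of two hydrogens from an alcohol to a carbonyl group.

The alcohol is `[OH:7][CH2:3]C(F)F`. Its carbon C3 carries the hydroxyl oxygen O7, the hydrogen H3, a second hydrogen and a difluoromethyl group, and O7 carries H7. The carbonyl partner is the ketone `COC[C:2](C)=[O:8]`. Its carbon C2 is double-bonded to O8 and carries a methyl group and a methoxymethyl group, whose ether oxygen stands one carbon away from C2.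

Now the changes. H3 passes from C3 to C2: the H3-C3 bond breaks and the H3-C2 bond forms. H7 passes from O7 to O8: the O7-H7 bond breaks and the H7-O8 bond forms. C3-O7 rises to a double bond. The product `[O:7]=[CH:3]C(F)F` is an aldehyde, with the difluoromethyl group on its carbonyl carbon C3. C2-O8 drops to a single bond. The product `COC[C@H:2](C)[OH:8]` is an alcohol, drawn as one enantiomer, and its C2 carries four different groups: the former H3, the hydroxyl group, the methyl group and the methoxymethyl group.

Barriers are heights above the separated molecules; every barrier here is an electronic energy at B3LYP-D3(BJ)/def2-SVP; no structure was relaxed in a solvent model: each such model acts on the gas-phase geometries as they are. From the gas phase to a conductor-like polarizable continuum model of toluene this step's barrier goes from 22.0 kcal/mol to 23.7 kcal/mol, a shift of +1.7 kcal/mol with the change of medium. Across the 249 steps counted in this class, a median shift of +1.4 kcal/mol is found, and a span of +1.0 kcal/mol to +1.7 kcal/mol for eight of ten; this step is one of the counted; it lies at the upper edge of that span. When a further step of the class is taken up, its barrier in the gas phase plus 1.4 kcal/mol stands for the one in the conductor-like model of toluene, the margin being 0.4 kcal/mol, the farthest that the span runs from its median; the margin tells how well the one medium's barrier can stand in for the other's, nothing on the continuum model's accuracy. Carried out on this step, the rule gives 22.0 kcal/mol plus 1.4 kcal/mol, that is 23.4 kcal/mol; in the conductor-like model of toluene the calculation finds 23.7 kcal/mol, and that leaves 0.3 kcal/mol, inside the margin; the barrier in the gas phase, left as it is, lies 1.7 kcal/mol from the value computed in the conductor-like model of toluene. B3LYP-D3(BJ)/def2-SVP puts this step's gas-phase barrier too low: on the same geometries ωB97M-V/def2-TZVP gives 32.8 kcal/mol.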